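The ring of atoms in which the bonds change belongs to the saddle point of this step, `c1ccc([C:6]2=[CH:8][CH:4]=[CH:3]C2)cc1.CC(=O)[C:1]#[CH:9]>>CC(=O)[C:1]1=[CH:9][C@:6]2(c3ccccc3)C[C@H:3]1[CH:4]=[CH:8]2`: six reacting atoms, C3, C4, C8 and C6 from the diene `[CH:4]1=[CH:3]C[C:6](c2ccccc2)=[CH:8]1`, and C1 and C9 from the alkyne `[CH:9]#[C:1]C(C)=O`. Reading the two sides as a synthetic chemist, I see two new bonds: C3-C1 closes and C6-C9 closes. C3-C4 and C8-C6 each drop to a single bond, C4-C8 rises to a double bond, and C1-C9 goes from triple to double. The phenyl group stays on C6, the acetyl group stays on C1, and the ring methylene ends up bridging C3 and C6.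

The step drawn here, read from left to right, is a Diels-Alder reaction with an alkyne as the dienophile. Turning an acyl group about its bond to the alkyne carbon can give more than one saddle point, and only one of them is given here, so its barrier is not shown to be the lowest; in a check of twelve reactions of ester and ketone alkynes (b3lyp-d3bj with def2-svp, three starts each, one group turned) two or three were found, the next about as high as the lowest on ten.

The saddle point and the minima on both sides were optimised at B3LYP-D3(BJ)/def2-SVP, and every other level here is a single point on those structures. A barrier in a paper always belongs to some level, and that is what I want to look at. How high is this saddle point at the geometry's own level? What number does each other level put on the same structures? How far does each number stand from the first one?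

Unless something else is named, an energy here is an electronic energy at B3LYP-D3(BJ)/def2-SVP in the gas phase and a barrier is counted from the separated molecules. The geometry's own level comes out with a barrier of 10.7 kcal/mol at B3LYP-D3(BJ)/def2-SVP in the gas phase, in electronic energy, above the separated molecules. The next two levels share a functional and differ in basis set. One of them has a barrier of 12.6 kcal/mol at M06-2X/6-31G(d)//B3LYP-D3(BJ)/def2-SVP in the gas phase, in electronic energy, above the separated molecules. Its partner has a barrier of 13.5 kcal/mol at M06-2X/6-311+G(d,p)//B3LYP-D3(BJ)/def2-SVP in the gas phase, in electronic energy, above the separated molecules. A second pair is built the same way. Its opening member has a barrier of 7.6 kcal/mol at PBE0-D3(BJ)/def2-SVP//B3LYP-D3(BJ)/def2-SVP in the gas phase, in electronic energy, above the separated molecules. Its partner has a barrier of 9.8 kcal/mol at PBE0-D3(BJ)/def2-TZVP//B3LYP-D3(BJ)/def2-SVP in the gas phase, in electronic energy, above the separated molecules. The remaining level has a barrier of 14.1 kcal/mol at ωB97X-D/def2-SVP//B3LYP-D3(BJ)/def2-SVP in the gas phase, in electronic energy, above the separated molecules.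

Now the reaction energies, in the same order. The geometry's own level has a reaction energy of -36.6 kcal/mol at B3LYP-D3(BJ)/def2-SVP in the gas phase, in electronic energy, between the separate, relaxed molecules of the two sides. The first pair has a reaction energy of -39.9 kcal/mol at M06-2X/6-31G(d)//B3LYP-D3(BJ)/def2-SVP in the gas phase, in electronic energy, between the separate, relaxed molecules of the two sides. Beside it stands a reaction energy of -36.3 kcal/mol at M06-2X/6-311+G(d,p)//B3LYP-D3(BJ)/def2-SVP in the gas phase, in electronic energy, between the separate, relaxed molecules of the two sides. The second pair has a reaction energy of -46.9 kcal/mol at PBE0-D3(BJ)/def2-SVP//B3LYP-D3(BJ)/def2-SVP in the gas phase, in electronic energy, between the separate, relaxed molecules of the two sides. Beside it stands a reaction energy of -41.4 kcal/mol at PBE0-D3(BJ)/def2-TZVP//B3LYP-D3(BJ)/def2-SVP in the gas phase, in electronic energy, between the separate, relaxed molecules of the two sides. The remaining level has a reaction energy of -43.2 kcal/mol at ωB97X-D/def2-SVP//B3LYP-D3(BJ)/def2-SVP in the gas phase, in electronic energy, between the separate, relaxed molecules of the two sides.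

Back to the barrier, each level now set against the geometry's own. For the first pair, in electronic energy in the gas phase, the change from B3LYP-D3(BJ)/def2-SVP to M06-2X/6-31G(d)//B3LYP-D3(BJ)/def2-SVP raises the barrier, counted from the separated molecules, by 1.9 kcal/mol. For its partner, in electronic energy in the gas phase, the change from B3LYP-D3(BJ)/def2-SVP to M06-2X/6-311+G(d,p)//B3LYP-D3(BJ)/def2-SVP raises the barrier, counted from the separated molecules, by 2.8 kcal/mol. For the second pair, in electronic energy in the gas phase, the change from B3LYP-D3(BJ)/def2-SVP to PBE0-D3(BJ)/def2-SVP//B3LYP-D3(BJ)/def2-SVP lowers the barrier, counted from the separated molecules, by 3.1 kcal/mol. For its partner, in electronic energy in the gas phase, the change from B3LYP-D3(BJ)/def2-SVP to PBE0-D3(BJ)/def2-TZVP//B3LYP-D3(BJ)/def2-SVP moves the barrier, counted from the separated molecules, by 0.9 kcal/mol: the two values count as about the same. For the remaining level, in electronic energy in the gas phase, the change from B3LYP-D3(BJ)/def2-SVP to ωB97X-D/def2-SVP//B3LYP-D3(BJ)/def2-SVP raises the barrier, counted from the separated molecules, by 3.4 kcal/mol.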